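In `C[C:5]1=[CH:9][C:8](=O)[C@@H:6]1c1ccco1>>C/[C:5]([CH:9]=[C:8]=O)=[CH:6]/c1ccco1`, one bond has to break, C8-C6, and no new bond has to form between atoms that were apart. Three bonds change their order: C8-C9 rises to a double bond, C5-C6 rises to a double bond, and C9-C5 drops to a single bond. The four-membered ring of the reactant carries the methyl group on C5, the furan ring on C6 and the carbonyl oxygen on C8. In the open chain of the product, C6, C5, C9 and C8 stand in a row, and the oxygen sits at the end on C8. As drawn, from left to right, this step is an electrocyclic ring opening of a cyclobutenone to a vinylketene.

The saddle point and the minima on both sides were optimised at B3LYP-D3(BJ)/def2-SVP in the gas phase, and every other level here is a single point on those geometries. What does it cost to break C8-C6, and how far does that number differ from level to level? What follows is electronic energy at B3LYP-D3(BJ)/def2-SVP in the gas phase wherever nothing else is named, with each barrier counted from the minimum at the reactant end of the path. For the opening of the ring, the calculation gives a barrier in electronic energy above the minimum at the reactant end of the path at B3LYP-D3(BJ)/def2-SVP in the gas phase that comes to 25.6 kcal/mol. The two ends of the path are separated by a reaction energy of -6.4 kcal/mol in electronic energy between the minima at the two ends of the path at B3LYP-D3(BJ)/def2-SVP in the gas phase.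

What happens when the dispersion term is left out and the basis set stays? This step then has a barrier in electronic energy above the minimum at the reactant end of the path at B3LYP/def2-SVP//B3LYP-D3(BJ)/def2-SVP in the gas phase that comes to 26.2 kcal/mol, along with a reaction energy of -5.8 kcal/mol in electronic energy between the minima at the two ends of the path at B3LYP/def2-SVP//B3LYP-D3(BJ)/def2-SVP in the gas phase. At B3LYP-D3(BJ)/def2-SVP, in electronic energy, the D3(BJ) dispersion term moves the barrier, counted from the minimum at the reactant end of the path, by 0.6 kcal/mol, which counts as about the same.

And with another basis set for the same functional? The ring opening now comes with a barrier in electronic energy above the minimum at the reactant end of the path at B3LYP/6-31G(d)//B3LYP-D3(BJ)/def2-SVP in the gas phase that comes to 26.7 kcal/mol. The two ends are separated by a reaction energy of -4.1 kcal/mol in electronic energy between the minima at the two ends of the path at B3LYP/6-31G(d)//B3LYP-D3(BJ)/def2-SVP in the gas phase. Set against B3LYP-D3(BJ)/def2-SVP, B3LYP/6-31G(d)//B3LYP-D3(BJ)/def2-SVP raises the barrier, counted from the minimum at the reactant end of the path, by 1.1 kcal/mol, both in electronic energy in the gas phase.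

Two levels remain, and they share one functional. What do they give for the same saddle point? The calculation arrives at a barrier in electronic energy above the minimum at the reactant end of the path at M06-2X/6-31G(d)//B3LYP-D3(BJ)/def2-SVP in the gas phase that comes to 30.1 kcal/mol, and the two ends of the path lie apart by a reaction energy of -2.4 kcal/mol in electronic energy between the minima at the two ends of the path at M06-2X/6-31G(d)//B3LYP-D3(BJ)/def2-SVP in the gas phase. Set against B3LYP-D3(BJ)/def2-SVP, M06-2X/6-31G(d)//B3LYP-D3(BJ)/def2-SVP raises the barrier, counted from the minimum at the reactant end of the path, by 4.5 kcal/mol, both in electronic energy in the gas phase. With the remaining basis set, the step has a barrier in electronic energy above the minimum at the reactant end of the path at M06-2X/def2-TZVP//B3LYP-D3(BJ)/def2-SVP in the gas phase that comes to 28.4 kcal/mol. Its two ends are separated by a reaction energy of -4.5 kcal/mol in electronic energy between the minima at the two ends of the path at M06-2X/def2-TZVP//B3LYP-D3(BJ)/def2-SVP in the gas phase. Set against B3LYP-D3(BJ)/def2-SVP, M06-2X/def2-TZVP//B3LYP-D3(BJ)/def2-SVP raises the barrier, counted from the minimum at the reactant end of the path, by 2.8 kcal/mol, both in electronic energy in the gas phase.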